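How high is the barrier in this step, and where does the energy stand once the new ring exists? Here is the reaction as drawn, and I want you to read it atom by atom: `c1(c(C2Nc3ccc(cc3S(N=2)(=O)=O)NS(=O)(=O)C)c(OC[CH:5]=[CH2:6])[c:3]cn1CCC(C)C)=O>>O=S(C)(Nc1ccc2NC(c3c4[c:3](cn(CCC(C)C)c3=O)[CH2:6][CH:5]CO4)=NS(=O)(c2c1)=O)=O`. As drawn, the step is a six-membered ring closure by an aryl radical on an allyl group.

Begin on the left. C3 belongs to a six-membered ring that holds a nitrogen and a carbonyl group, and C3 bears no hydrogen: there is your radical centre. The ring carbon beside it carries an oxygen, and that oxygen carries a methylene group, which is joined to C5 of the C6-C5 double bond. The next ring carbon along bears a fused ring system with a sulfonyl group, and the ring nitrogen bears a branched alkyl chain.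

What has to change? C6-C3 forms. C6-C5 falls to a single bond, and in the product C5 is the radical carbon. Now count the new ring in the product: it has six members, and one of them is the oxygen.

You have two questions for the saddle point. How close are C6 and C3 there? How much has the double bond stretched? The transition state shows a C6-C3 length of 2.35 Å in the transition structure, against a C6-C3 distance of 1.51 Å at the path's product end. For the double bond, the calculation gives a C6-C5 separation of 1.32 Å at the path's reactant end, a C6-C5 distance of 1.34 Å in the transition state and a C6-C5 distance of 1.48 Å at the end of the path.

Now to the energies: numbers mean gas-phase electronic energy, measured from the starting minimum. Both geometries and energies were produced by a neural network potential, OrbMol v2. How high is the climb? This step has a barrier of 3.9 kcal/mol. And where does the step finish? It comes with a -41.3 kcal/mol reaction energy, between the two end minima. One initial conformer lies behind the barrier. The potential imitates ωB97M-V with def2-TZVPD.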